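The question: when the carbene and the hydrosilane of this step combine, which bonds are made and lost at the reacting atoms, and how is the reaction energy of the step corrected? On the left side, the carbene `[F:4][C:2][Cl:6]` has a fluorine, F4, and a chlorine, Cl6, on its carbon C2, and the hydrosilane `C[SiH:8](C)c1ccc(Cl)cc1` has two methyl groups, a para-chlorophenyl ring and the hydrogen H8 on its silicon Si8. Drawn in full, the step is `[F:4][C:2][Cl:6].C[SiH:8](C)c1ccc(Cl)cc1>>C[Si:8](C)(c1ccc(Cl)cc1)[C@@H:2]([F:4])[Cl:6]`. As drawn, from left to right, this step is an insertion of a singlet carbene into the Si-H bond of a hydrosilane.

The reacting atoms are C2, Si8 and H8. Two separate molecules stand on the left side, and one molecule, `C[Si:8](C)(c1ccc(Cl)cc1)[C@@H:2]([F:4])[Cl:6]`, stands on the right. Two bonds are new on the product side, C2-Si8 and C2-H8, and one bond is gone, Si8-H8. The atom C2 has two bonds in the carbene and four in the product. Both halogens stand on the carbon that takes the two new bonds. On the product side, Si8 carries a chlorofluoromethyl group, and H8 is the hydrogen of that group. The four substituents on C2 are all different, which makes C2 a stereocentre in the product, and the drawing gives it one configuration.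

A reaction energy here is the product side's energy less the reactant side's, taken between the separate, relaxed molecules of the two sides; the geometries, the harmonic frequencies and the energies all come from one level, B3LYP-D3(BJ)/def2-SVP in the gas phase; the class is one in which two molecules become one; ideal gases, 1 atm for each species, 298.15 K: so the free energies are defined; the entropy term is the step's change of entropy times minus the temperature, and entropy that is lost gives that term a plus sign. A correction of +17.2 kcal/mol leads from this step's reaction energy of -75.6 kcal/mol in electronic energy to -58.4 kcal/mol in free energy. Two molecules end as one, so free motion has turned into vibration: the entropy term alone comes to +12.9 kcal/mol; the rest of the correction, +4.3 kcal/mol, is zero-point energy and thermal enthalpy. Over 30,148 computed steps of every class in which two molecules become one (up to 28 non-hydrogen atoms), +18.1 kcal/mol is the median correction, and from +16.0 kcal/mol to +19.8 kcal/mol lie four in five; for a step whose class is not counted, that gives the rule by the count of molecules: electronic reaction energy plus 18.1 kcal/mol, margin 2.1 kcal/mol. The margin is too narrow for some kinds of joining, though, whose correction is only about 15 kcal/mol. +16.6 kcal/mol is the median correction of 41 counted steps of this one class; four in five of them lie from +15.4 kcal/mol to +18.3 kcal/mol; the step told here stands inside that range. On a further step of the class the estimate of the reaction energy in free energy is its electronic reaction energy plus 16.6 kcal/mol, with a margin of 1.7 kcal/mol (how far that range reaches from its median: at least four in five of the counted steps stay within that margin); the two margins come from how far the corrections scatter; the error of the level itself is in neither. For this step the count of molecules alone leads to -57.5 kcal/mol, the calculation to -58.4 kcal/mol: a gap of 0.9 kcal/mol, inside the count's margin of 2.1 kcal/mol. With the class's median instead, -75.6 kcal/mol plus 16.6 kcal/mol makes -59.0 kcal/mol, 0.6 kcal/mol away from the computed -58.4 kcal/mol, inside the class's margin of 1.7 kcal/mol; of the two the class's rule lands nearer.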